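Which bonds and formal charges change between the two sides of the step `Fc1ccc(C(c2ccc(F)cc2)[S@H+:5][SiH2-:2])cc1>>Fc1ccc(C(c2ccc(F)cc2)[S:5][SiH3:2])cc1`? The reacting atoms stand beside one diarylmethyl carbon: S5 is bonded to that carbon, which bears two para-fluorophenyl rings and one hydrogen atom of its own. Beside S5 in the reactant `Fc1ccc(C([SH+:5][SiH2-:2])c2ccc(F)cc2)cc1` lie Si2, with two hydrogen atoms of its own, and H5, the one hydrogen on sulfur. As drawn, from left to right, this step is a shift of a hydrogen from sulfur to silicon in the Lewis adduct of a silylene with a single thiol molecule, the second half of the insertion into the S-H bond, computed in the gas phase. The left side is one molecule, and it carries two formal charges of opposite sign: plus on S5, which has three bonds, and minus on Si2, which also has three bonds and holds a lone pair as drawn. The net charge of that molecule is zero. The right side, `Fc1ccc(C([S:5][SiH3:2])c2ccc(F)cc2)cc1`, is also one molecule, a silyl sulfide in which no atom carries a formal charge. There S5 has two bonds and Si2 has four, three of them to hydrogen atoms. One bond is new on the product side, Si2-H5. One bond is gone, S5-H5. H5 is the one atom that changes its bonding partner. The drawing of the reactant marks S5 as a stereocentre with a stated handedness; S5 of the product has two bonds and bears no such mark. Both reaction energies are differences between the reactant and the product, each at its lowest located minimum, product side less reactant side; everything here is at B3LYP-D3(BJ)/def2-SVP in the gas phase, the geometries and harmonic frequencies too; in this class one molecule becomes another; each species counts as an ideal gas at 1 atm, 298.15 K; what is called the entropy term is minus the temperature times the change of entropy: plus where entropy is lost, minus where it is gained. A correction of +2.2 kcal/mol leads from this step's reaction energy of -45.1 kcal/mol in electronic energy to -42.9 kcal/mol in free energy. By itself the entropy term is +1.6 kcal/mol: no molecule is gained or lost, so almost none of the free motion becomes vibration, or vibration free motion; the rest of the correction, +0.6 kcal/mol, is zero-point energy and thermal enthalpy. For the 17,607 computed steps of whatever class in which one molecule becomes another, the largest with 26 non-hydrogen atoms, the median correction is +0.1 kcal/mol, four in five from -1.6 kcal/mol to +3.1 kcal/mol; where no class is known, the rule by the count of molecules adds nothing to the electronic reaction energy; keep a margin of 3.0 kcal/mol. For the 141 steps counted in this class alone the correction has a median of +1.3 kcal/mol and spans +0.5 kcal/mol to +2.2 kcal/mol in four cases of five; the step told here stands at the upper end of that range. With the class known, add 1.3 kcal/mol to a further step's electronic reaction energy to get the one in free energy, with a margin of 0.9 kcal/mol (how far that range reaches from its median: at least four in five of the counted steps stay within that margin); the margins told here describe the correction's spread, not the reaction energy's accuracy; a class whose margin is over half of its median (0.9 kcal/mol on 1.3 kcal/mol) settles the correction's sign in four cases of five and leaves its size between +0.5 kcal/mol and +2.2 kcal/mol: the sign carries over, the amount does not. Here the rule by the count of molecules leaves -45.1 kcal/mol as it stands, and the calculation gives -42.9 kcal/mol: a gap of 2.2 kcal/mol, inside that rule's margin of 3.0 kcal/mol. The class's rule, worked likewise: -45.1 kcal/mol plus 1.3 kcal/mol gives -43.8 kcal/mol, and that lies 0.9 kcal/mol from the computed -42.9 kcal/mol, inside the class's margin of 0.9 kcal/mol; of the two the class's rule lands nearer.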